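Notes on the fork: two paths, one pair of starting molecules, `C=[N+](C)[N-]C(C)=O` and `C#CC(OC)OC`. Only the orientation differs.

Labelled, the nitrogen compound is `CC(=O)[N-:4][N+:3](C)=[CH2:8]`. The methylene end C8 is double-bonded to N3, which carries a methyl group and a formal plus charge. N3 is bonded to N4, which carries the acetyl group and a formal minus charge. The reacting ends of this three-atom unit are C8 and N4, with N3 between them.

Labelled, the alkyne is `COC(OC)[C:7]#[CH:9]`. C9 is the terminal carbon with its hydrogen, and C7 is the carbon that carries the dimethoxymethyl group.

Two ends meet two ends, and that allows two pairings. On the substituted carbon at carbon path, `CC(=O)[N-:4][N+:3](C)=[CH2:8].COC(OC)[C:7]#[CH:9]>>COC(OC)[C:7]1=[CH:9][N:4](C(C)=O)[N:3](C)[CH2:8]1`, C8-C7 forms and N4-C9 forms, giving `COC(OC)C1=CN(C(C)=O)N(C)C1`. On the substituted carbon at nitrogen path, `CC(=O)[N-:4][N+:3](C)=[CH2:8].COC(OC)[C:7]#[CH:9]>>COC(OC)[C:7]1=[CH:9][CH2:8][N:3](C)[N:4]1C(C)=O`, the pairing is crossed: C8-C9 forms and N4-C7 forms, giving `COC(OC)[C:7]1=[CH:9][CH2:8][N:3](C)[N:4]1C(C)=O`. Either product holds a five-membered ring. On both paths C8-N3 drops to a single bond, and the triple bond C7-C9 becomes the ring double bond. The two products differ in where the dimethoxymethyl group stands relative to the ring atoms: in one its carbon is bonded to the methylene carbon C8, in the other to the acetylated nitrogen N4.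

Open questions for both paths. How long are the new bonds at each transition state? How high is each barrier? Where on the path does each transition state stand? Does either pairing leave one new bond out in front of the other?

Start with the lengths. For the pairing of C8 with C7, the optimised structure has lengths of 2.30 Å for C8-C7 and 2.27 Å for N4-C9 at the transition state of the substituted carbon at carbon path. The crossed pairing comes with lengths of 2.19 Å for C8-C9 and 2.39 Å for N4-C7 at the transition state of the substituted carbon at nitrogen path.

Now the heights of the two barriers. The level is ωB97M-V/def2-TZVP//B3LYP-D3(BJ)/def2-SVP in the gas phase, the energies are given in electronic energy and a barrier is counted from the separated molecules, unless something else is named. Both paths start from the same two molecules, and the comparison runs like this: from the substituted carbon at carbon path to the substituted carbon at nitrogen path the barrier in electronic energy above the separated molecules at ωB97M-V/def2-TZVP//B3LYP-D3(BJ)/def2-SVP in the gas phase goes up by 1.5 kcal/mol, from 9.8 kcal/mol to 11.3 kcal/mol. The substituted carbon at carbon path is favoured over the substituted carbon at nitrogen path, of the paths computed.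

What sets the two transition states apart? Take the position on the path to begin with: the transition state is early in both paths. For how far the bonds have changed, bond orders are Wiberg bond orders in the IAO basis, at B3LYP-D3(BJ)/def2-SVP. On that measure, the mean share of their change in bond order that the two forming bonds have made at the transition state of the substituted carbon at carbon path, 24%, and that at the transition state of the substituted carbon at nitrogen path, 26%, are about the same.

Next, the balance between the two new bonds in each structure. Here the synchronicity at the transition state of the substituted carbon at carbon path, 0.94, is larger than that at the transition state of the substituted carbon at nitrogen path, 0.79. For the pairing of C8 with C7, C8-C7 and N4-C9 are about equally far along at the transition state of the substituted carbon at carbon path.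

And the two products, each relative to the starting molecules? Here the reaction energy in electronic energy between the separate, relaxed molecules of the two sides at ωB97M-V/def2-TZVP//B3LYP-D3(BJ)/def2-SVP in the gas phase on the substituted carbon at carbon path, -66.8 kcal/mol, is lower than that on the substituted carbon at nitrogen path, -65.5 kcal/mol.

One last check, with the method used for the geometries: the barrier in electronic energy above the separated molecules at B3LYP-D3(BJ)/def2-SVP in the gas phase on the substituted carbon at carbon path, 4.5 kcal/mol, and that on the substituted carbon at nitrogen path, 5.5 kcal/mol, are about the same.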